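This is the drawing the forecaster started from: `O=C(C(F)(F)F)[C:8]1=[CH:10][CH:7]=[CH:3][CH2:5][S:6](=O)(=O)[CH2:2]1>>O=C(C(F)(F)F)[C:8](/[CH:10]=[CH:7]\[CH:3]=[CH2:5])=[CH2:2].O=[S:6]=O`. The forecaster pictured at once the sulfur leaving with both of its oxygens in one motion. The step drawn here, read from left to right, is a cheletropic loss of sulfur dioxide from a 2,7-dihydrothiepine 1,1-dioxide to a hexa-1,3,5-triene whose middle double bond is cis along the chain.

The drawing can be read atom by atom before anything is weighed. The ring holds seven atoms: S6, C2, C8, C10, C7, C3 and C5. Sulfur is bonded to the two methylene carbons C2 and C5, and it carries two oxygens. C8 carries the trifluoroacetyl group. In the ring, C8 is double bonded to C10 and C3 is double bonded to C7. C2-S6 and C5-S6 break, and the sulfur leaves with its oxygens as sulfur dioxide. What stays behind is an open chain of six carbons in a row: C5, C3, C7, C10, C8 and C2. Along that chain C5-C3, C7-C10 and C8-C2 each rise to a double bond, while C3-C7 and C10-C8 each drop to a single bond. The trifluoroacetyl group rides along unchanged on C8, now next to a methylene end at C2.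

How hard should this be? The forecaster reasoned that a triene conjugated from end to end should make the loss easy for a ring of this size. It argued that the ring should already be twisted toward the geometry the departure needs. The forecaster reasoned that the trifluoroacetyl group should help further. It argued that the new C8-C2 double bond would be conjugated with the carbonyl, so the side bearing that group should move out faster. The forecaster concluded that C2-S6 should be clearly the more stretched of the two bonds at the saddle point. The forecaster judged that the same conjugation should trim the barrier somewhat compared with a ring lacking the group. It expected both bonds to be stretched but still short of full separation, so the structure should resemble neither end and the transition state should be central.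

Now to the calculation, bond by bond. The optimised ring has C5-S6 at 1.85 Å at the reactant end of the path and C2-S6 at 1.84 Å. The saddle point on this path carries a single imaginary frequency of 273i cm-1. Its geometry has C5-S6 at 2.36 Å at the transition state, and the forecast of 2.25 Å for C5-S6 is 0.11 Å shorter than the calculated value and counts as a hit. On the side of the substituent the calculation has C2-S6 at 2.42 Å, and the forecast of 2.45 Å for C2-S6 is 0.03 Å longer than the calculated value and counts as a hit.

How is the motion over the saddle shared between the two bonds? Of the stretching of the two breaking bonds in the imaginary mode, C5-S6 makes up 56%.

How far have the bonds come by then? Here by bond order is meant the Wiberg bond order in the IAO basis, by charge the IAO charge, at B3LYP-D3(BJ)/def2-SVP. The saddle-point structure has C5-S6 with a bond order of 0.27 at the transition state and C2-S6 with a bond order of 0.25. C5-S6 has made 65% of its change in bond order, and C2-S6 has made 66% of its change in bond order. On average the two breaking bonds stand at 65% of their change in bond order. The blind forecast that the transition state would be central does not hold: this is a late transition state.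

Along the carbon chain stand C5-C3 with a bond order of 1.52 at the transition state, C7-C10 with a bond order of 1.55 and C8-C2 with a bond order of 1.48. Between them lie C3-C7 with a bond order of 1.31 and C10-C8 with a bond order of 1.25. At the transition state, C2-S6 and C5-S6 are about equally far along, and the structure has a synchronicity of 0.99 at the transition state. Along the path the bonds change in one stage. The sulfur carries a charge of 1.92 e on S6 at the reactant end of the path, against a charge of 1.49 e on S6 at the transition state.

That leaves the energy of the step. Energies are given in electronic energy at M06-2X/def2-TZVP//B3LYP-D3(BJ)/def2-SVP in the gas phase, unless something else is named, and a barrier is counted from the minimum at the reactant end of the path. The step as a whole comes with a reaction energy of 23.3 kcal/mol in electronic energy between the minima at the two ends of the path at M06-2X/def2-TZVP//B3LYP-D3(BJ)/def2-SVP in the gas phase. The climb itself is a barrier in electronic energy above the minimum at the reactant end of the path at M06-2X/def2-TZVP//B3LYP-D3(BJ)/def2-SVP in the gas phase that comes to 35.6 kcal/mol, and the blind forecast of 27.0 kcal/mol for the barrier in electronic energy above the minimum at the reactant end of the path at M06-2X/def2-TZVP//B3LYP-D3(BJ)/def2-SVP in the gas phase lies 8.6 kcal/mol under the calculated value.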